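`COC(=O)[C:3]1=[C:1](c2ccccc2F)[N:5](C)[C:9](=[O:7])[C:8]1=[O:4]>>COC(=O)[C:3](/[C:1](c1ccccc1F)=[N:5]/C)=[C:8]=[O:4].[C-:9]#[O+:7]`

`CCO[C:1]1=[C:3](C(=O)OC)[C:8](=[O:4])[C:9](=[O:7])[N:5]1C>>CCO/[C:1]([C:3](C(=O)OC)=[C:8]=[O:4])=[N:5]\C.[C-:9]#[O+:7]`

Read from left to right, both reactions drawn here are of one class: each is a loss of carbon monoxide from a pyrrole-2,3-dione to an imidoylketene.

Both the 2-fluorophenyl member and the ethoxy member start from the same core: a five-membered ring of four carbons and one nitrogen, with a methyl group on the nitrogen, two carbonyl groups side by side, and a carbon-carbon double bond. The ring atoms carry the same labels in both. N5 holds the methyl group and is bonded to the carbonyl carbon C9, which bears O7. C9 is bonded to the other carbonyl carbon, C8, which bears O4. C8 is bonded to C3, which carries a methyl ester group; C3 is double-bonded to C1, and C1 is bonded to N5.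

Two bonds break, N5-C9 and C9-C8, and no new bond forms. C9 and O7 leave as carbon monoxide. The ring opens to a chain: N5-C1 rises to a double bond, C3-C1 drops to a single bond, and C8-C3 rises to a double bond; in the carbon monoxide, C9-O7 rises to a triple bond.

The one group that differs stands on C1: a 2-fluorophenyl ring in the 2-fluorophenyl member, and an ethoxy group, bonded through its oxygen, in the ethoxy member. C1 is in neither bond that breaks, but it is an end of N5-C1 and of C3-C1, and its neighbour N5 is an end of N5-C9.

The organic product of each member is an open-chain imidoylketene, with the ketene unit at C3 beside the methyl ester group and the imine unit at C1, the methyl group staying on N5.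

The geometries come from B3LYP-D3(BJ)/def2-SVP for both kinds of energy, the harmonic frequencies from the same level; both members' barriers are counted from the reactant at its lowest located minimum; all barriers here come from one level, B3LYP-D3(BJ)/def2-SVP, in the gas phase; a gap is called only where it is larger than 1.0 kcal/mol; the free energies are for 298.15 K, each molecule taken as an ideal gas at 1 atm.

In electronic energy the calculation gives 45.4 kcal/mol for the 2-fluorophenyl member and 46.7 kcal/mol for the ethoxy member, a gap of 1.3 kcal/mol with the 2-fluorophenyl member as the lower.

For the 2-fluorophenyl member the barrier in free energy is 41.1 kcal/mol, for the ethoxy member it is 42.5 kcal/mol: the 2-fluorophenyl member has the lower barrier, by 1.4 kcal/mol.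

With the change of the kind of energy the 2-fluorophenyl member's barrier moves by -4.3 kcal/mol and the ethoxy member's by -4.2 kcal/mol; with its sign, as the ethoxy member's barrier less the 2-fluorophenyl member's, the gap reads +1.3 kcal/mol and then +1.4 kcal/mol: a move of 0.1 kcal/mol.

Taking the counted pairs of the class together, 218 pairs of 155 reactions, 4.6 kcal/mol is the median size of a barrier's move and 0.3 kcal/mol that of a gap's; eight of ten gaps move by 0.7 kcal/mol or less; the order that is called in electronic energy, in 152 pairs, stands in free energy in 146, is turned round in none and is too close to call in 6; the count takes in this pair too.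

When a further pair of the class is taken up, take the gap in electronic energy as the estimate of the gap in free energy, usually to within 0.7 kcal/mol; a barrier by itself moves by 4.6 kcal/mol in the median, at least twice as far as a gap (0.3 kcal/mol); these numbers leave aside how near the harmonic treatment comes to the truth.

This pair's own move of the gap, 0.1 kcal/mol, lies within the 0.7 kcal/mol that covers eight cases of ten; the pair's order holds: the 2-fluorophenyl member has the lower barrier in electronic energy and in free energy.

How often such an estimate holds was counted on some computed cases of the class; for further cases it may hold less often.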